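`C[C:3]#[N+:4][O-:9].C[C:1]1=[CH:6]CCCC1=O>>C[C:3]1=[N:4][O:9][C@H:6]2CCCC(=O)[C@@:1]12C`

`C[C:3]#[N+:4][O-:9].O=C1CCC[CH:6]=[C:1]1F>>C[C:3]1=[N:4][O:9][C@@H:6]2CCCC(=O)[C@:1]12F`

The two reactions shown share their class: either one, taken from left to right as drawn, is a 1,3-dipolar cycloaddition of a nitrile oxide to an alkene.

One group separates the two reactions: the methyl member has a methyl group on C1 of the six-membered ring, and the fluoro member has a fluoro group there. On the left-hand side of each reaction stand two molecules. One is the nitrile oxide, with a methyl group on C3, a triple bond between C3 and N4, a formal positive charge on N4 and a formal negative charge on O9. The other is a cyclic ketone with a double bond between C1 and C6, and C1 is bonded directly to the ketone carbon. On the right-hand side of each reaction stands one molecule, in which a new five-membered ring of C3, N4, O9, C6 and C1 shares the C1-C6 bond with the six-membered ring. Two bonds are new there, C3-C1 and O9-C6. No bond of the left-hand side is gone. C3-N4 is a double bond on the right-hand side, C1-C6 drops to a single bond, and the formal charges on N4 and O9 are gone. The changed group stands on C1 on both sides, directly on an atom whose bonds change. On the right-hand side, C1 carries that group, C3, C6 and the ketone carbon.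

Right-hand side less left-hand side, taken between the separate, relaxed molecules of the two sides: that is either member's reaction energy; structures are not part of the comparison: reactants and products are those of B3LYP-D3(BJ)/def2-SVP, and so are the harmonic frequencies; neither the level nor the medium changes: each number is a reaction energy at B3LYP-D3(BJ)/def2-SVP in the gas phase; two reaction energies within 1.0 kcal/mol of each other are too close to call; otherwise the more negative one is named as the lower; each free energy is that of ideal gases at 1 atm and 298.15 K; where two molecules become one, the free motion of two is traded for vibration in one, and the entropy so lost puts the reaction energy in free energy above the electronic one.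

The methyl member has a reaction energy of -36.8 kcal/mol in electronic energy, the fluoro member one of -37.8 kcal/mol; neither is named as the lower, since 1.0 kcal/mol is too close to call.

The reaction energies in free energy are -20.3 kcal/mol (the methyl member) and -21.6 kcal/mol (the fluoro member): a difference of 1.3 kcal/mol, and the fluoro member lies lower.

The difference, the fluoro member's reaction energy less the methyl member's, is what a formal exchange would cost or give: the fluoro member's reaction forwards together with the methyl member's backwards.

The methyl member's reaction energy shifts by +16.5 kcal/mol between electronic energy and free energy; the fluoro member's shifts by +16.2 kcal/mol; that takes the difference from -1.0 kcal/mol to -1.3 kcal/mol: a change of 0.3 kcal/mol.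

From 961 reactions of this class 865 pairs were formed and counted: by size, reaction energies shift by 17.2 kcal/mol in the median and differences change by 0.5 kcal/mol; eight in ten differences change by no more than 1.0 kcal/mol; for the 624 pairs that can be ranked in electronic energy, the ranking in free energy is the same in 553, reversed in none and too close to call in 71; this pair is one of the pairs counted for the class.

For a pair of the class that was not counted, the difference in electronic energy is kept as the estimate in free energy, with 1.0 kcal/mol either way covering eight cases out of ten; in 553 of the 624 ranked pairs the lower member stays the same; one reaction energy alone shifts by 17.2 kcal/mol in the median, at least double the 0.5 kcal/mol of a difference; what is measured is the change of the kind of energy, not the error of the harmonic treatment.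

Held against that rule, this pair's difference changes by 0.3 kcal/mol, within the rule's 1.0 kcal/mol; no ranking can be given in electronic energy; in free energy the fluoro member is the lower.

How often such an estimate holds was counted on some computed cases of the class; for further cases it may hold less often.

With the geometries unchanged, a better level, ωB97M-V/def2-TZVP, gives electronic reaction energies of -44.2 kcal/mol for the methyl member and -45.2 kcal/mol for the fluoro member.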